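In `C[C:10](=[CH:2][CH-:3][N+:1](c1ccccc1Cl)=[CH2:7])[CH3:8]>>C[C:10](/[CH:2]=[CH:3]\[N:1](c1ccccc1Cl)[CH3:7])=[CH2:8]`, as drawn, an ortho-chlorophenyl group sits on N1, the nitrogen bonded to the reacting carbon C7, while C10, the carbon bonded to the reacting carbon C8, bears a second methyl group and the vinyl carbon C2.

The step drawn here, read from left to right, is a [1,6] shift of hydrogen from a methyl group, cis to the dipole on the far carbon of the vinyl group, to the methylene end of a vinyl azomethine ylide, giving an N-methyl-1-aminodiene.

The reactant carries a formal positive charge on N1 and a formal negative charge on C3. In this ylide, N1 is doubly bonded to the methylene carbon C7 and singly bonded to C3. C3 and C2 each bear one hydrogen, and C2 is doubly bonded to C10. The product carries no formal charge on any atom. Its N1 has three single bonds: to the aryl ring, to C3 and to C7, which is now a methyl group. On the product side, H8-C7 is the new bond and H8-C8 is gone: H8 passes from C8 to C7. C8-C10 rises to a double bond, which gives a methylene end at C8, and C10-C2 drops to a single bond. C2-C3 rises to a double bond, with C10 and N1 drawn cis across it. N1-C7 drops to a single bond.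

All energies are electronic energies in the gas phase; the two levels differ in how the energy is computed, not in the structures: the geometries are those of B3LYP-D3(BJ)/def2-SVP; by reaction energy is meant the difference between the reactant and the product, each at its lowest located minimum.

The reaction energy of this step is -24.2 kcal/mol at B3LYP-D3(BJ)/def2-SVP, -28.8 kcal/mol at ωB97M-V/def2-TZVP; the shift is -4.6 kcal/mol.

Over 127 counted steps of this class, the median shift is -4.5 kcal/mol, with eight of ten between -5.7 kcal/mol and -3.3 kcal/mol; among those counted, this step lies inside that span.

On a further step of the class, take 4.5 kcal/mol off the value at B3LYP-D3(BJ)/def2-SVP, and the result estimates that step's reaction energy at ωB97M-V/def2-TZVP, usually to within 1.2 kcal/mol, that span's farthest reach from its median; the margin is on the shift between the two levels alone, not on how accurate either level is.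

For this step the rule yields -24.2 kcal/mol less 4.5 kcal/mol, that is -28.7 kcal/mol; the value computed at ωB97M-V/def2-TZVP is -28.8 kcal/mol, 0.1 kcal/mol away, inside the margin; without the median shift the two values lie 4.6 kcal/mol apart.

How often such an estimate holds was counted on some computed cases of the class; for further cases it may hold less often.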